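Which bonds have to be made and broken in `COC(=O)[C:7]#[N+:3][S-:6].C[C:5]1=[CH:8]C1>>COC(=O)[C:7]1=[N:3][S:6][C@@H:8]2C[C@:5]12C`, with C7-C5 and S6-C8 as the two to make? As drawn, from left to right, this step is a 1,3-dipolar cycloaddition of a nitrile sulfide to an alkene.

What are the two molecules? In the first, C7 carries a methyl ester group and is triply bonded to N3, which bears a formal positive charge; N3 is bonded to S6, which bears a formal negative charge. The second is methylcyclopropene, a three-membered ring with a double bond between C5 and C8. A methyl group stands on C5, a hydrogen on C8, and a methylene group is the third ring atom.

What changes at the reacting atoms? C7-C5 forms between the ester-bearing carbon and the methyl-bearing ring carbon, and S6-C8 forms between the sulfur and the ring carbon with the hydrogen. No bond is drawn as broken outright. C7-N3 is drawn triple on the left and double on the right, C5-C8 drops to a single bond, and the product has no formal charges.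

What ring results? C7, N3, S6, C8 and C5 make a five-membered ring that shares C5-C8 with the three-membered ring.

No structure was relaxed in a solvent model: each such model acts on the gas-phase geometries as they are; as its zero a barrier has the separated molecules; the barriers told here are electronic energies, all at B3LYP-D3(BJ)/def2-SVP. For this step the calculation gives a barrier of 2.2 kcal/mol in the gas phase and of 3.6 kcal/mol in a conductor-like polarizable continuum model of acetonitrile: a change of +1.4 kcal/mol. Looking at all 570 counted steps of this class, the shift of the barrier has +2.6 kcal/mol as its median and +1.7 kcal/mol to +4.4 kcal/mol as the span of eight in ten; this step is one of the counted; it lies below that span. Turning to a further step of this class, the barrier in the conductor-like model of acetonitrile is estimated as the one in the gas phase plus 2.6 kcal/mol; the margin that goes with the estimate is 1.8 kcal/mol (so far does the span reach from its median); that margin is on the change of medium alone; with 1.8 kcal/mol of margin on 2.6 kcal/mol, eight cases of ten share the sign of the shift, while its size runs from +1.7 kcal/mol to +4.4 kcal/mol. For the step at hand, 2.2 kcal/mol plus 2.6 kcal/mol gives 4.8 kcal/mol, and the calculation in the conductor-like model of acetonitrile has 3.6 kcal/mol; the gap, 1.2 kcal/mol, lies inside the margin; without the 2.6 kcal/mol of the rule the gap is 1.4 kcal/mol; a step past the span's end nearer the median may still be inside the margin, which goes by the longer side.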